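`Clc1cccc([N:9]=[N+:1]=[N-:7])c1.C/[CH:3]=[CH:2]/C=O`

Let us start with what the drawing gives us. On one side stands an azide: N9 carries a benzene ring with a chlorine meta to it, N1 is the central nitrogen and N7 the terminal one. On the other side stands an alkene: C3 carries a methyl group and C2 carries an aldehyde group. Here is the step as drawn: `Clc1cccc([N:9]=[N+:1]=[N-:7])c1.C/[CH:3]=[CH:2]/C=O>>C[C@H:3]1[N:9](c2cccc(Cl)c2)[N:1]=[N:7][C@@H:2]1C=O`.

The step drawn here, read from left to right, is a 1,3-dipolar cycloaddition of an azide to an alkene.

Two bonds must form, N9-C3 and N7-C2, and C3-C2 drops to a single bond, as does N9-N1. N9, N1, N7, C2 and C3 then make up a ring of five atoms. In the transition state we follow, the aldehyde's carbonyl group is s-cis to the reacting C3-C2 double bond.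

What can we say from the structures alone? The forecaster reasoned that the aldehyde group on C2 would make the alkene a willing partner for the azide. It thought the chlorine would pull density off N9 and work mildly against the rate. The forecaster argued that the methyl group on C3 would reduce the polarization of the alkene (probably a mistake, as a donor on that carbon tends to reinforce it) and would sit where N9 must approach. It expected that methyl group to raise the barrier. For the energy of the whole step, the forecaster reasoned that trading pi bonds for sigma bonds should pay strongly. It expected part of that gain to be spent on the lost delocalization of the azide, the lost conjugation of the alkene with the carbonyl, and what it mistook for a cis relationship of the methyl and aldehyde groups, which are in fact trans.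

Before any energy goes on the board, we fix how we count: unless something else is named, an energy here is an electronic energy at ωB97M-V/def2-TZVP on geometries from B3LYP-D3(BJ)/def2-SVP in the gas phase and a barrier is counted from the separated molecules.

How high is the climb, then? The calculation gives a barrier of 18.5 kcal/mol above the separated molecules, in electronic energy at ωB97M-V/def2-TZVP//B3LYP-D3(BJ)/def2-SVP in the gas phase.

The blind forecast of 21.5 kcal/mol for the barrier in electronic energy above the separated molecules at ωB97M-V/def2-TZVP//B3LYP-D3(BJ)/def2-SVP in the gas phase turned out 3.0 kcal/mol too high.

Now the starting point of the count. The two partners can also sit as a complex, and from that start we read a barrier of 22.4 kcal/mol above the complex of the two partners, in electronic energy at ωB97M-V/def2-TZVP//B3LYP-D3(BJ)/def2-SVP in the gas phase.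

Counted from the complex of the two partners the barrier in electronic energy at B3LYP-D3(BJ)/def2-SVP in the gas phase is 5.5 kcal/mol higher than counted from the separated molecules. Keep basis-set superposition in mind: with a double-zeta basis, partners that sit close use each other's basis functions, so the complex and the saddle point both come out a few kcal/mol too low relative to the separated molecules.

What happens if we keep the geometries and change the method? We put the values side by side: the barrier in electronic energy above the separated molecules in the gas phase, always with the saddle point and the minima on both sides as optimised at B3LYP-D3(BJ)/def2-SVP, comes to 12.0 kcal/mol at B3LYP-D3(BJ)/def2-SVP, 19.2 kcal/mol at B3LYP/6-31G(d), 11.0 kcal/mol at B3LYP-D3(BJ)/6-31G(d), 15.9 kcal/mol at PBE0-D3(BJ)/def2-TZVP and 18.5 kcal/mol at ωB97M-V/def2-TZVP.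

Now we take the shifts one by one: going from B3LYP-D3(BJ)/def2-SVP to B3LYP/6-31G(d)//B3LYP-D3(BJ)/def2-SVP, in electronic energy in the gas phase, raises the barrier, counted from the separated molecules, by 7.2 kcal/mol. In the same way, going from B3LYP-D3(BJ)/def2-SVP to B3LYP-D3(BJ)/6-31G(d)//B3LYP-D3(BJ)/def2-SVP, in electronic energy in the gas phase, moves the barrier, counted from the separated molecules, by 1.0 kcal/mol: the two values count as about the same. And for the third method, going from B3LYP-D3(BJ)/def2-SVP to PBE0-D3(BJ)/def2-TZVP//B3LYP-D3(BJ)/def2-SVP, in electronic energy in the gas phase, raises the barrier, counted from the separated molecules, by 3.9 kcal/mol.

Last comes the continuum around the molecules. The barrier, counted from the separated molecules, rises by 1.3 kcal/mol on the way from the gas phase into a conductor-like polarizable continuum model of acetonitrile, at B3LYP-D3(BJ)/def2-SVP, in electronic energy. With the second model of that solvent, the barrier, counted from the separated molecules, moves by 0.3 kcal/mol on the way from the gas phase into the SMD (solvation model based on density) continuum model of acetonitrile, at B3LYP-D3(BJ)/def2-SVP, in electronic energy: the two values count as about the same. Then we change the solvent: the barrier, counted from the separated molecules, moves by 0.7 kcal/mol on the way from the gas phase into a conductor-like polarizable continuum model of toluene, at B3LYP-D3(BJ)/def2-SVP, in electronic energy: the two values count as about the same. The second model completes the set: the barrier, counted from the separated molecules, moves by 0.0 kcal/mol on the way from the gas phase into the SMD (solvation model based on density) continuum model of toluene, at B3LYP-D3(BJ)/def2-SVP, in electronic energy: the two values count as about the same.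

Where does the step lead? We write down a reaction energy that comes to -26.8 kcal/mol between the separate, relaxed molecules of the two sides, in electronic energy at ωB97M-V/def2-TZVP//B3LYP-D3(BJ)/def2-SVP in the gas phase.

As for the whole step, the blind forecast of -26.0 kcal/mol for the reaction energy in electronic energy between the separate, relaxed molecules of the two sides at ωB97M-V/def2-TZVP//B3LYP-D3(BJ)/def2-SVP in the gas phase turned out 0.8 kcal/mol too high, which counts as a hit.

The path itself shows a reaction energy that comes to -22.9 kcal/mol between the minima at the two ends of the path, in electronic energy at ωB97M-V/def2-TZVP//B3LYP-D3(BJ)/def2-SVP in the gas phase.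

We close on a reaction energy that comes to -18.2 kcal/mol between the minima at the two ends of the path, in electronic energy at B3LYP-D3(BJ)/def2-SVP in the gas phase.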